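I start with the drawing: `[CH2:3]=[N+:8]=[N-:5].FC(F)(F)c1ccc(C[C:4]#[CH:6])cc1>>FC(F)(F)c1ccc(C[C:4]2=[CH:6][N:5]=[N:8][CH2:3]2)cc1`. The step drawn here, read from left to right, is a 1,3-dipolar cycloaddition of a diazo compound to an alkyne. Partner A is `[CH2:3]=[N+:8]=[N-:5]`, which bears C3, N5 and N8, and partner B is `[CH:6]#[C:4]Cc1ccc(C(F)(F)F)cc1`, which bears C4 and C6.

I check what sits on each reacting atom. C3 carries two hydrogens and nothing else. It is bonded to N8, and N8 is bonded to the end nitrogen, N5. C6 carries one hydrogen. C4 carries a methylene link to a benzene ring, and that ring has a trifluoromethyl group opposite the link.

Now the bonds. C3-C4 forms and N5-C6 forms, so a five-membered ring closes. C3-N8 drops to a single bond. C4-C6 is drawn triple on the left and double on the right.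

That leaves four questions. Which pair of frontier orbitals lies closer? How far have the new bonds come at the saddle point? How high is the climb? Where does the step end?

I take the orbitals now. The gap from the HOMO of partner B to the LUMO of partner A at B3LYP-D3(BJ)/def2-SVP, 5.9 eV, is larger than the gap from the HOMO of partner A to the LUMO of partner B at B3LYP-D3(BJ)/def2-SVP, 5.1 eV.

Next, the saddle point. The optimised structure has 2.24 Å for C3-C4 and 2.33 Å for N5-C6 at the transition state. In the product, the path ends with C3-C4 measuring 1.49 Å at the product end of the path and N5-C6 measuring 1.43 Å.

How far has each new bond come? For that I need bond orders. The bond orders are of Wiberg's kind, in the IAO basis and the charges are IAO charges, at B3LYP-D3(BJ)/def2-SVP. The bond order of C3-C4 at the transition state, 0.32, is larger than that of N5-C6, 0.26. C3-C4 has made 31% of its change in bond order at the transition state, and N5-C6 has made 24% of its change in bond order. On average the two forming bonds stand at 27% of their change in bond order. The pair of new bonds comes with a synchronicity of 0.87 at the transition state.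

I check the bonds already drawn as well. The saddle point has C3-N8 with a bond order of 1.32 at the transition state, C4-C6 with a bond order of 2.56 and N8-N5 with a bond order of 2.30.

I can place the saddle point now. This is an early transition state. The path has a single stage.

On to the climb. Unless something else is named, an energy here is an electronic energy at ωB97M-V/def2-TZVP on geometries from B3LYP-D3(BJ)/def2-SVP in the gas phase and a barrier is counted from the complex of the two partners. The calculation gives a barrier of 20.9 kcal/mol at ωB97M-V/def2-TZVP//B3LYP-D3(BJ)/def2-SVP in the gas phase, in electronic energy, above the complex of the two partners.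

Last question: where does the step end? It ends with a reaction energy of -52.3 kcal/mol at ωB97M-V/def2-TZVP//B3LYP-D3(BJ)/def2-SVP in the gas phase, in electronic energy, between the minima at the two ends of the path.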